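`CC/[CH:9]=[CH:7]/[CH:5]=[CH2:2].C[C:4](C)=[CH:8][N+](=O)[O-]`

The ring in which the bonds change is the ring of the reacting atoms at the saddle point, six atoms in all, running C2, C5, C7, C9, C8, C4 and back to C2. They belong to this reaction: `CC/[CH:9]=[CH:7]/[CH:5]=[CH2:2].C[C:4](C)=[CH:8][N+](=O)[O-]>>CC[C@H:9]1[CH:7]=[CH:5][CH2:2][C:4](C)(C)[C@H:8]1[N+](=O)[O-]`.

What do the drawn structures ask of these atoms? On the left stand an open chain, with a methylene end at C2 and an ethyl group on C9, and a partner with two methyl groups on C4 and the nitro group on C8. C2-C4 forms, C9-C8 forms, and a six-membered ring closes. C5-C7 rises to a double bond. C2-C5 drops to a single bond, C7-C9 drops to a single bond, and C4-C8 drops to a single bond. As drawn, from left to right, this step is a Diels-Alder reaction.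

Where do the structures of the path come from? The saddle point, which is endo, and the minima on both sides were optimised at B3LYP-D3(BJ)/def2-SVP. Each other level named below is a single point on those structures. That leaves three questions open. How high is the barrier at each level? What reaction energy does each level give? And how far does each barrier lie from the one at the geometry's own level?

The barrier comes first. For the energies, here the level is B3LYP-D3(BJ)/def2-SVP in the gas phase, energies are told in electronic energy and a barrier is measured from the separated molecules, save where something else is named. The geometry's own level gives a 12.5 kcal/mol barrier above the separated molecules, in electronic energy at B3LYP-D3(BJ)/def2-SVP in the gas phase.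

What do the two single-point levels give for this saddle point? The first of them comes to a 25.5 kcal/mol barrier above the separated molecules, in electronic energy at B3LYP/6-31G(d)//B3LYP-D3(BJ)/def2-SVP in the gas phase. The second comes to a 15.3 kcal/mol barrier above the separated molecules, in electronic energy at PBE0-D3(BJ)/def2-TZVP//B3LYP-D3(BJ)/def2-SVP in the gas phase.

Now the step from end to end, with the ring closed in the product. The geometry's own level yields a -43.4 kcal/mol reaction energy between the separate, relaxed molecules of the two sides, in electronic energy at B3LYP-D3(BJ)/def2-SVP in the gas phase. The first single-point level yields a -29.7 kcal/mol reaction energy between the separate, relaxed molecules of the two sides, in electronic energy at B3LYP/6-31G(d)//B3LYP-D3(BJ)/def2-SVP in the gas phase. The second yields a -45.3 kcal/mol reaction energy between the separate, relaxed molecules of the two sides, in electronic energy at PBE0-D3(BJ)/def2-TZVP//B3LYP-D3(BJ)/def2-SVP in the gas phase.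

That leaves the distance between the barriers, taken level by level in the same order. With B3LYP-D3(BJ)/def2-SVP as the reference, B3LYP/6-31G(d)//B3LYP-D3(BJ)/def2-SVP gives a barrier, counted from the separated molecules, that is 13.0 kcal/mol higher, in electronic energy in the gas phase. For the remaining level, with B3LYP-D3(BJ)/def2-SVP as the reference, PBE0-D3(BJ)/def2-TZVP//B3LYP-D3(BJ)/def2-SVP gives a barrier, counted from the separated molecules, that is 2.8 kcal/mol higher, in electronic energy in the gas phase.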